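Notes on this step, groups first, read off the drawing: `O[C@@H](/C=C/CCC)C#CC#C[C@@H](O)[C@H](C)[OH:9].[n+:2]1([C:7](=O)C)ccn(c1)C.[O-:3]C(C)=O>>O[C@@H]([C@H](C)[O:9][C:7](C)=O)C#CC#C[C@H](/C=C/CCC)O.[OH:3]C(C)=O.c1n(C)cc[n:2]1`. O9 is the hydroxyl oxygen on a carbon that bears a methyl group, and H9 sits on O9. The neighbouring carbon bears a second hydroxyl and the chain of two triple bonds. C7 is the carbonyl carbon of an acetyl group sitting on N2 of the ring in the acetyl methylimidazolium. That ring has five atoms, and its other nitrogen bears a methyl group. O3 belongs to the acetate, which carries the negative charge.

The step is an acyl transfer from an acyl imidazolium ion to an alcohol, with a carboxylate taking the proton.

O9-C7 forms and H9-O3 forms. C7-N2 breaks and O9-H9 breaks.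

The forecaster was given the structures, the bonds that change, the method and what was asked, and no number. The forecaster reasoned that the reactants would lie as a tightly bound ion pair in the gas phase, with acetate held electrostatically by the ring cation. The forecaster thought this stabilised arrangement would raise the barrier. The forecaster judged the acyl imidazolium to be a very strong acylating agent with an excellent neutral leaving group. The forecaster judged acetate in the gas phase to be a powerful base. The forecaster expected a strongly downhill step because an ion pair would collapse to neutral molecules. The forecaster expected the barrier to be the cost of reorganising the ion pair and bending the acetyl group out of conjugation with the ring.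

The forecaster expected the new carbon-oxygen bond at the transition state to be long and not fully formed because the step should be exergonic and the electrophile highly activated. The forecaster reasoned that developing oxonium character should make H9 much more acidic. The forecaster expected O9-H9 to be clearly stretched at the saddle point, with the proton moving toward O3 and not fully transferred.

Now the saddle point. GFN2-xTB provided the bond orders, of Wiberg's kind.

At the acetyl carbon, the optimised structure has an O9-C7 length of 1.92 Å at the saddle and O9-C7 with a bond order of 0.34. The guess of 1.80 Å for O9-C7 lay 0.12 Å too short. The product has an O9-C7 length of 1.37 Å in the path's last minimum.

On to the hydroxyl proton. The reactant has an O9-H9 length of 0.98 Å at the path's reactant end. The saddle point has an O9-H9 distance of 1.23 Å in the transition state and O9-H9 with a bond order of 0.35. The forecast of 1.20 Å for O9-H9 ended up 0.03 Å too short.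

At the acetate oxygen, the transition state shows H9-O3 of length 1.18 Å at the saddle and H9-O3 with a bond order of 0.46. The product shows an H9-O3 separation of 0.98 Å at the end of the path.

Then the ring nitrogen. The reactant has C7-N2 measuring 1.46 Å at the start of the path. The transition state has a C7-N2 separation of 1.53 Å at the transition state and C7-N2 with a bond order of 0.80.

How high is the climb? Gas-phase electronic energy is meant, counted from the reactant-side minimum; at the start of the path the molecules form a single complex. A neural network potential named OrbMol v2 gave both energies and geometries. The potential was fitted to ωB97M-V/def2-TZVPD. A small network trained on like steps at the potential's target DFT level corrected each electronic energy.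

The calculation puts an 11.9 kcal/mol barrier on this step. The blind guess of 11.0 kcal/mol for the barrier lay 0.9 kcal/mol too low. A single conformer and arrangement of the partners was followed, and a lower one is not ruled out.

The balance of the step is an energy of reaction of -16.1 kcal/mol between the minima at either end, where the products lie together as one complex. Zero-point energy is not part of the electronic energies, while a hydrogen moves in this step. Not drawn is a hydrogen bond at all three points, from a hydroxyl hydrogen that stays on its atom to an oxygen (two bonds from O3). At the end of this path the imidazole has left the carbon; a shallow tetrahedral adduct on the way is not ruled out at the reference level.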